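`Cl[C:1]1=[CH:4][CH:8]=[CH:5]C1.O=C1C=C(Br)C(=O)[CH:2]=[CH:7]1`

The bonds to make are C1-C7 and C5-C2, in `Cl[C:1]1=[CH:4][CH:8]=[CH:5]C1.O=C1C=C(Br)C(=O)[CH:2]=[CH:7]1>>O=C1C=C(Br)C(=O)[C@H:2]2[C@@H:5]3C[C@@:1](Cl)([CH:4]=[CH:8]3)[C@@H:7]12`. No bond has to break outright, and no atom leaves either molecule. I go through the rest by label. C1-C4 drops to a single bond. C8-C5 drops to a single bond. C4-C8 rises to a double bond. C7-C2 drops to a single bond. The chlorine stays on C1. The bromine stays on its carbon in the six-membered ring. The methylene carbon of the five-membered ring ends up as a one-carbon bridge between C1 and C5.

As drawn, from left to right, this step is a Diels-Alder reaction.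

At the saddle point the reacting atoms C1, C4, C8, C5, C2 and C7 form a ring of six atoms, and the arrangement is endo. The saddle point and the minima on both sides were optimised at B3LYP-D3(BJ)/def2-SVP. I hold on to those structures from here on. Every other level I use is a single point on them.

What is open? How high is the barrier? How far does that number differ from level to level? What does the reaction energy come to at each level?

The setting, unless another is named: electronic energy, B3LYP-D3(BJ)/def2-SVP, the gas phase, with a barrier measured from the separated molecules.

I take the levels in the order their names suggest. The basis set comes next, with the same functional: in electronic energy in the gas phase, the change from B3LYP-D3(BJ)/def2-SVP to B3LYP-D3(BJ)/def2-TZVP//B3LYP-D3(BJ)/def2-SVP raises the barrier, counted from the separated molecules, by 4.5 kcal/mol. Now another functional on that basis set: in electronic energy in the gas phase, the change from B3LYP-D3(BJ)/def2-SVP to M06-2X/def2-TZVP//B3LYP-D3(BJ)/def2-SVP raises the barrier, counted from the separated molecules, by 5.9 kcal/mol.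

Those are the shifts. I still owe the barriers themselves, in the same order of levels. One set of structures, the saddle point and the minima on both sides as optimised at B3LYP-D3(BJ)/def2-SVP, gives a barrier in electronic energy above the separated molecules in the gas phase of 2.7 kcal/mol at B3LYP-D3(BJ)/def2-SVP, 7.2 kcal/mol at B3LYP-D3(BJ)/def2-TZVP and 8.6 kcal/mol at M06-2X/def2-TZVP.

Now the other end of the path. I keep the same order of levels here too. I open with the geometry's own level, where the calculation has a reaction energy of -24.7 kcal/mol between the separate, relaxed molecules of the two sides, in electronic energy at B3LYP-D3(BJ)/def2-SVP in the gas phase. Next in line I write down a reaction energy of -17.5 kcal/mol between the separate, relaxed molecules of the two sides, in electronic energy at B3LYP-D3(BJ)/def2-TZVP//B3LYP-D3(BJ)/def2-SVP in the gas phase. Last, for the other functional, I note a reaction energy of -24.0 kcal/mol between the separate, relaxed molecules of the two sides, in electronic energy at M06-2X/def2-TZVP//B3LYP-D3(BJ)/def2-SVP in the gas phase.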